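I read the structures before anything else. In `CC[C:2]#[N+:4][CH2-:7]` the carbon C2 carries an ethyl group and is bonded to N4. N4 has the formal positive charge. N4 is also bonded to C7, a bare methylene end with the formal negative charge. This molecule has two carbon ends, one substituted and one unsubstituted. In `COC[C:5]#[CH:6]` the triple bond runs between C5 and C6. C5 carries a methoxymethyl group. C6 carries only a hydrogen. This partner too has one substituted carbon and one unsubstituted carbon.

Each end of the one molecule must meet an end of the other. That leaves two pairings, and I write both down. Path one is `CC[C:2]#[N+:4][CH2-:7].COC[C:5]#[CH:6]>>CC[C:2]1=[N:4][CH2:7][CH:6]=[C:5]1COC`. Here C2-C5 forms and C7-C6 forms. Substituted carbon meets substituted carbon. Path two is `CC[C:2]#[N+:4][CH2-:7].COC[C:5]#[CH:6]>>CC[C:2]1=[N:4][CH2:7][C:5](COC)=[CH:6]1`. Here C2-C6 forms and C7-C5 forms. The substituted carbon C2 meets the unsubstituted carbon C6.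

The products are `CCC1=NCC=C1COC` and `CCC1=NCC(COC)=C1`. Each has a five-membered ring with one nitrogen in it. They differ in where the methoxymethyl group stands: next to the ring carbon with the ethyl group, or next to the ring methylene.

What would one bet on from the drawings alone? The forecaster reasoned that the ylide would react through its highest occupied orbital and the alkyne through its empty one. The forecaster thought that the occupied orbital would lean toward C2 because C2 would take on carbene-like, nucleophilic character. The forecaster argued that the empty orbital would be larger at C6 because the group on C5 should push orbital coefficient away from C5. The forecaster reasoned that the best orbital match would join C2 to C6 and C7 to C5. The forecaster thought that the ethyl and methoxymethyl groups would get in each other's way at the forming C2-C5 bond. The forecaster expected that path two would have the lower barrier.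

Unless something else is named, an energy here is an electronic energy at ωB97M-V/def2-TZVP on geometries from B3LYP-D3(BJ)/def2-SVP in the gas phase and a barrier is counted from the separated molecules. The blind forecast that the substituted carbon at unsubstituted carbon path would have the lower barrier does not hold: the barrier in electronic energy above the separated molecules at ωB97M-V/def2-TZVP//B3LYP-D3(BJ)/def2-SVP in the gas phase on the substituted carbon at substituted carbon path, 5.5 kcal/mol, and that on the substituted carbon at unsubstituted carbon path, 6.3 kcal/mol, are about the same.

I want the spacing as one figure. Put that way, the barrier in electronic energy above the separated molecules at ωB97M-V/def2-TZVP//B3LYP-D3(BJ)/def2-SVP in the gas phase of the substituted carbon at unsubstituted carbon path and that of the substituted carbon at substituted carbon path lie 0.8 kcal/mol apart, which counts as about the same. I write the verdict down: the substituted carbon at substituted carbon path and the substituted carbon at unsubstituted carbon path lie too close to name a winner. The ring products come next: the reaction energy in electronic energy between the separate, relaxed molecules of the two sides at ωB97M-V/def2-TZVP//B3LYP-D3(BJ)/def2-SVP in the gas phase on the substituted carbon at substituted carbon path, -98.5 kcal/mol, and that on the substituted carbon at unsubstituted carbon path, -97.7 kcal/mol, are about the same.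

Now I go back to the transition states, and for those I need bond orders and charges. Bond orders are Wiberg bond orders in the IAO basis and charges are IAO charges, at B3LYP-D3(BJ)/def2-SVP. Where do the two saddle points stand on their paths? The transition state is early in both paths. The two paths are about the same in the mean share of their change in bond order that the two forming bonds have made and the synchronicity, all at the transition state. I check the new bonds pair by pair: C7-C6 and C2-C5 are about equally far along at the transition state of the substituted carbon at substituted carbon path, and C2-C6 and C7-C5 are about equally far along at the transition state of the substituted carbon at unsubstituted carbon path.

The charges are where I look for a difference. For the pair joining in C2-C5, I find 0.03 e on C2 at the transition state of the substituted carbon at substituted carbon path and -0.07 e on C5. The alkyne end C6 carries -0.26 e on C6. Path two pairs C2 with C6, and there I find 0.05 e on C2 at the transition state of the substituted carbon at unsubstituted carbon path and -0.24 e on C6. The alkyne end C5 carries -0.09 e on C5. For the methylene end, the charge on C7 at the transition state of the substituted carbon at substituted carbon path, -0.24 e, is more positive than that at the transition state of the substituted carbon at unsubstituted carbon path, -0.27 e.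

One comparison is left: the barrier in electronic energy above the separated molecules at B3LYP-D3(BJ)/def2-SVP in the gas phase on the substituted carbon at substituted carbon path, 3.2 kcal/mol, and that on the substituted carbon at unsubstituted carbon path, 3.7 kcal/mol, are about the same.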